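Student: How high is the barrier when this allyl vinyl ether rearranges through the boat, and what does the saddle point look like?

Tutor: Let us begin with what a forecaster could see, and what was hidden. It had the two structures, `c1cc(/[CH:3]=[CH:9]/[O:2][CH2:1][CH:5]=[CH2:8])ccn1` and `c1cc([C@@H:3]([CH2:8][CH:5]=[CH2:1])[CH:9]=[O:2])ccn1`, the bonds that change, the boat shape of the ring of six reacting atoms, and the method that was asked about. It saw no energy, no length and no bond order.

The drawings alone tell a good deal. C3 carries the pyridyl ring and is joined to C9 by a double bond. C9 is bound to O2, and O2 to the methylene carbon C1 of the allyl group. In the product the bond C3-C8 is a new bond, while O2-C1 is lost. Between these two, C9-O2 rises to a double bond, and so the enol ether ends as an aldehyde. C3-C9 drops to a single bond. Inside the allyl piece C1-C5 rises to a double bond, whereas C5-C8 drops to a single bond.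

On the barrier, the forecaster reasoned that the pyridyl group on C3 would conjugate with radical-like character growing at that carbon. This should take something off the barrier of an unsubstituted ether. It expected the boat to cost extra against a chair, since it pictured eclipsing and poorer overlap between the two allyl-like fragments. Its guessed barrier would therefore sit clearly above what it would give a chair.

On the geometry, the forecaster thought that the breaking carbon-oxygen bond should be well stretched and that the forming carbon-carbon bond should still be long. The aryl group was expected to push the cleavage on the oxygen side further along. It reasoned that the termini of a boat should stand somewhat farther apart than those of a chair, so it guessed the forming bond a little longer. With breaking pictured as further along than forming, the forecaster judged that the saddle point would lie near the middle of the path.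

Now to the calculation, starting with the geometry. On the carbon-carbon side the optimised saddle point has C3-C8 at 2.45 Å at the transition state, against C3-C8 at 1.53 Å at the product end of the path. The blind forecast of 2.30 Å for C3-C8 at the transition state is 0.15 Å shorter than the calculated value and counts as a hit. The carbon-oxygen bond starts with O2-C1 at 1.42 Å at the reactant end of the path and reaches O2-C1 at 2.02 Å at the transition state. For this distance, the forecast of 1.92 Å for O2-C1 is 0.10 Å shorter than the calculated value and counts as a hit.

How far have the two bonds come? A word on the measures: the bond orders are of Wiberg's kind, in the IAO basis and the charges are IAO charges, at B3LYP-D3(BJ)/def2-SVP. By that count O2-C1 has made 63% of its change in bond order at the transition state, and C3-C8 has made 26% of its change in bond order. Also, on average the two forming and breaking bonds stand at 44% of their change in bond order. As to where the saddle point lies on the path, the blind forecast that the transition state would be central holds: this is a central transition state.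

The energy remains. Its convention comes with it: the level is ωB97M-V/def2-TZVP//B3LYP-D3(BJ)/def2-SVP in the gas phase and the energies are given in electronic energy, unless something else is named; a barrier is counted from the reactant at its lowest located minimum. The product side lies at a reaction energy of -15.4 kcal/mol in electronic energy between the separate, relaxed molecules of the two sides at ωB97M-V/def2-TZVP//B3LYP-D3(BJ)/def2-SVP in the gas phase. The climb to the boat comes out as a barrier in electronic energy above the reactant at its lowest located minimum at ωB97M-V/def2-TZVP//B3LYP-D3(BJ)/def2-SVP in the gas phase that comes to 36.0 kcal/mol. Regarding that height, the blind forecast of 33.0 kcal/mol for the barrier in electronic energy above the reactant at its lowest located minimum at ωB97M-V/def2-TZVP//B3LYP-D3(BJ)/def2-SVP in the gas phase lies 3.0 kcal/mol under the calculated value.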